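`C[c:4]1[n:6][n:5](C(F)(F)F)[c:7](=O)[o:8]1`

Reacting atoms as drawn: C4 carries a methyl group, N5 carries a trifluoromethyl group, and C7 carries a carbonyl oxygen outside the ring, all in `C[c:4]1[n:6][n:5](C(F)(F)F)[c:7](=O)[o:8]1>>C[C:4]#[N+:6][N-:5]C(F)(F)F.O=[C:7]=[O:8]`. The step drawn here, read from left to right, is a loss of carbon dioxide from a 1,3,4-oxadiazol-2(3H)-one to a nitrile imine.

Notes for later, left side: there is one molecule, `C[c:4]1[n:6][n:5](C(F)(F)F)[c:7](=O)[o:8]1`, a five-membered ring of two carbons, two nitrogens and one oxygen. The ring runs C4, N6, N5, C7, O8, and closes from O8 to C4. Right side: there are two molecules. One is `C[C:4]#[N+:6][N-:5]C(F)(F)F`, an open chain with a formal positive charge on N6 and a formal negative charge on N5. The other is `O=[C:7]=[O:8]`, carbon dioxide, made up of C7, O8 and the carbonyl oxygen. Two ring bonds are gone: C4-O8 breaks and N5-C7 breaks. The ring opens at those two places, and the two products separate. No bond joins two atoms that were unbonded on the left side. C7-O8 rises to a double bond. C4-N6 is drawn double on the left side and triple on the right side.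

Reaction energies are differences between the separate, relaxed molecules of the two sides; the geometries come from B3LYP-D3(BJ)/def2-SVP and stay the same at both levels; all energies are electronic energies in the gas phase. This step's reaction energy reads 34.7 kcal/mol at M06-2X/def2-TZVP and 37.8 kcal/mol at ωB97M-V/def2-TZVP: a shift of +3.1 kcal/mol. Within the class, over 111 counted steps, shifts run from +1.6 kcal/mol to +3.8 kcal/mol in eight cases of ten, with a median of +2.5 kcal/mol; this step, one of those counted, lies inside that span. For a further step of this class, the reaction energy at ωB97M-V/def2-TZVP is estimated as the one at M06-2X/def2-TZVP plus 2.5 kcal/mol, with a margin of 1.3 kcal/mol (how far the span above reaches from its median); that margin is on the change of level alone. This step by the rule: 34.7 kcal/mol plus 2.5 kcal/mol comes to 37.2 kcal/mol; the calculation at ωB97M-V/def2-TZVP has 37.8 kcal/mol; 0.6 kcal/mol apart, inside the margin.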